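Which bonds have to be made and broken when `C[Si](C)(C)C[CH2:2][CH2:3][S@:6](C)=[O:8]>>C[S:6][OH:8].C[Si](C)(C)C[CH:2]=[CH2:3]` runs from left to right?

The step drawn here, read from left to right, is a sulfoxide syn elimination.

Let us go through the bonds by their labels. H2-O8 forms. H2-C2 breaks. C3-S6 breaks. C2-C3 rises to a double bond.

Now look at the molecule on the left, `C[Si](C)(C)C[CH2:2][CH2:3][S@:6](C)=[O:8]`, and read it from the sulfur end. It is an open chain, and the drawing holds no ring. S6 bears a methyl group, the oxygen O8, drawn with a double bond, and the carbon C3, and the drawing gives S6 a defined configuration. O8 is bonded to S6 alone and carries no hydrogen. C3 is a methylene carbon, bonded to S6 and to C2. C2 is a methylene carbon as well, and H2 is one of its two hydrogens. Its remaining bond goes to a further methylene group, which is bonded to a silicon atom with three methyl groups. That silicon atom stands one carbon away from C2, and no bond to it changes. The named atoms form a line that can be read straight off the drawing: O8 on S6, S6 on C3, C3 on C2, and H2 on C2.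

The right side holds two molecules. One is `C[S:6][OH:8]`, in which O8 now bears the former H2, and S6 keeps its methyl group and a single bond to O8. The other is `[CH2:3]=[CH:2]C[Si](C)(C)C`, in which C3 is now the methylene end of the double bond, and C2 bears one hydrogen and the methylene group with the silicon atom.

In this class one molecule passes through the saddle point; level, geometries and harmonic frequencies: B3LYP-D3(BJ)/def2-SVP; an ideal gas, 298.15 K, 1 atm; barriers count from the reactant at its lowest located minimum. Added here are the changes in zero-point energy and thermal enthalpy and the entropy term, which is minus the temperature times the change in entropy. This reaction's barrier: 25.0 kcal/mol in electronic energy, 19.8 kcal/mol in free energy; the correction is -5.2 kcal/mol. By itself the entropy term is -0.9 kcal/mol: on one molecule's way to the saddle point, translation and nearly all rotation stay as they were. 66 reactions counted for the class: a median correction of -4.0 kcal/mol, four in five between -4.8 kcal/mol and -3.1 kcal/mol; here it lies under that range. Taking 4.0 kcal/mol off the electronic barrier of each of these reactions gave the one in free energy to within 0.9 kcal/mol in at least four cases in five: the margin to keep. 25.0 kcal/mol less 4.0 kcal/mol leaves 21.0 kcal/mol; computed: 19.8 kcal/mol; the gap, 1.2 kcal/mol, lies outside the margin. With the geometries unchanged, a better level, ωB97M-V/def2-TZVP, gives this step an electronic barrier of 35.4 kcal/mol.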